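In `O=[c:7]1[o:8][c:3](-c2ccc(-c3cccc(C(F)(F)F)c3)o2)[n:1][s:5]1>>O=[C:7]=[O:8].FC(F)(F)c1cccc(-c2ccc([C:3]#[N+:1][S-:5])o2)c1`, which bonds have to be made and broken, and what does the barrier of this step come to in two kinds of calculation?

As drawn, from left to right, this step is a loss of carbon dioxide from a 1,3,4-oxathiazol-2-one to a nitrile sulfide.

Two bonds break, C3-O8 and S5-C7, and both belong to the ring of the reactant. Two other bonds remain and change order, C3-N1 and C7-O8. No bond forms between atoms that were apart.

The reactant is one molecule built around a five-membered ring, which runs C3, N1, S5, C7, O8 and back to C3. C7 is the carbonyl carbon of that ring: it bears an exocyclic oxygen and is bonded to S5 and O8. C3 is bonded to N1 and O8 and carries the one substituent of the ring, a furan ring joined through a carbon next to the furan oxygen. The carbon on the other side of that oxygen carries a phenyl ring, and this phenyl ring bears a trifluoromethyl group in the meta position. N1 and S5 carry no substituent.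

The step gives two molecules. In carbon dioxide, C7 bears O8 and the former exocyclic oxygen and nothing else, and C7-O8 rises to a double bond. In the nitrile sulfide, C3-N1 is a triple bond, and C3 bears N1 and the furan ring. N1 has a formal positive charge, and S5, bonded to N1 alone, is the end atom of the chain with a formal negative charge.

Barriers from the reactant at its lowest located minimum, in electronic energy, in the gas phase, on geometries optimised at B3LYP-D3(BJ)/def2-SVP.

The barrier of this step: 35.4 kcal/mol at B3LYP-D3(BJ)/def2-SVP; 43.9 kcal/mol at ωB97M-V/def2-TZVP; the move, +8.5 kcal/mol.

The 97 steps of its class computed alike show +7.5 kcal/mol in the median for that change, eight of ten between +6.5 kcal/mol and +8.0 kcal/mol: this step lies over the upper end of that span.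

The barrier at B3LYP-D3(BJ)/def2-SVP with the class's median added came within 1.0 kcal/mol of the barrier at ωB97M-V/def2-TZVP in eight of ten or more of these steps: allow for as much on a next step of the class.

This step's own sum, 42.9 kcal/mol, misses its barrier at ωB97M-V/def2-TZVP by 1.0 kcal/mol: within the allowance.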